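In the reaction `CNC(=O)[C:1]([N:7](C)[CH2:6][CH:2]=[CH2:9])=[CH2:3]>>CNC(=O)/[C:1](=[N:7]/C)[CH2:3][CH2:9][CH:2]=[CH2:6]`, C1 carries an amide group with a methyl group on its nitrogen. C1 is doubly bonded to the methylene end C3 and singly bonded to N7, which bears a methyl group and the allyl chain C6, C2, C9. The six atoms C3, C1, N7, C6, C2 and C9 form one open chain in the reactant, with C3 and C9 at its ends. Across the arrow, C3-C9 forms and N7-C6 breaks. C1-N7 rises to a double bond and C6-C2 rises to a double bond. C3-C1 drops to a single bond and C2-C9 drops to a single bond. The step drawn here, read from left to right, is a Claisen-type [3,3]-sigmatropic rearrangement of an allyl vinyl or allyl aryl ether, sulfide or amine.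

The forecaster pictured a push-pull system, with the lone pair of N7 feeding the C1-C3 double bond and the amide carbonyl pulling from it. That polarisation was thought to make C3 somewhat nucleophilic and to encourage its approach to C9. The forecaster expected the imine forming at C1 to stay conjugated with the amide and to stabilise the transition state. The forecaster reasoned that breaking a nitrogen-carbon bond should be harder than breaking the carbon-oxygen bond of the oxygen analogue. It therefore expected a barrier above that of the oxygen analogue, softened by the push-pull pattern. For the reaction energy, the forecaster reasoned that a stronger carbon-carbon single bond would replace a nitrogen-carbon single bond, and that an enamine would become a more stable imine. Lost enamine conjugation should count against this, so the net change was expected to be clearly downhill and somewhat smaller than in the oxygen case.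

Turning to the calculation, the level is ωB97M-V/def2-TZVP//B3LYP-D3(BJ)/def2-SVP in the gas phase and the energies are given in electronic energy, unless something else is named; a barrier is counted from the reactant at its lowest located minimum. The calculation gives a 33.9 kcal/mol barrier in electronic energy above the reactant at its lowest located minimum at ωB97M-V/def2-TZVP//B3LYP-D3(BJ)/def2-SVP in the gas phase. On the height of this climb, the blind forecast of 30.0 kcal/mol for the barrier in electronic energy above the reactant at its lowest located minimum at ωB97M-V/def2-TZVP//B3LYP-D3(BJ)/def2-SVP in the gas phase lies 3.9 kcal/mol under the calculated value.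

Now the level of theory. With the saddle point and the minima on both sides kept as optimised at B3LYP-D3(BJ)/def2-SVP, the barrier in electronic energy above the reactant at its lowest located minimum in the gas phase comes to 29.2 kcal/mol at B3LYP-D3(BJ)/def2-SVP, 32.0 kcal/mol at M06-2X/6-31G(d), 31.3 kcal/mol at PBE0-D3(BJ)/def2-SVP and 33.9 kcal/mol at ωB97M-V/def2-TZVP. Taking the geometry's own level as the reference, going from B3LYP-D3(BJ)/def2-SVP to M06-2X/6-31G(d)//B3LYP-D3(BJ)/def2-SVP, in electronic energy in the gas phase, raises the barrier, counted from the reactant at its lowest located minimum, by 2.8 kcal/mol. In a second comparison, going from B3LYP-D3(BJ)/def2-SVP to PBE0-D3(BJ)/def2-SVP//B3LYP-D3(BJ)/def2-SVP, in electronic energy in the gas phase, raises the barrier, counted from the reactant at its lowest located minimum, by 2.1 kcal/mol.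

The path ends with a reaction energy in electronic energy between the minima at the two ends of the path at ωB97M-V/def2-TZVP//B3LYP-D3(BJ)/def2-SVP in the gas phase that comes to -12.2 kcal/mol. The geometry's own level gives a reaction energy in electronic energy between the minima at the two ends of the path at B3LYP-D3(BJ)/def2-SVP in the gas phase that comes to -11.9 kcal/mol. The separate molecules give a reaction energy in electronic energy between the separate, relaxed molecules of the two sides at ωB97M-V/def2-TZVP//B3LYP-D3(BJ)/def2-SVP in the gas phase that comes to -10.4 kcal/mol. The blind forecast of -14.0 kcal/mol for the reaction energy in electronic energy between the separate, relaxed molecules of the two sides at ωB97M-V/def2-TZVP//B3LYP-D3(BJ)/def2-SVP in the gas phase lies 3.6 kcal/mol under the calculated value.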